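`O=c1o[cH:4][cH:7][cH:3][cH:1]1.CS(=O)(=O)/[CH:8]=[CH:6]/C>>CS(=O)(=O)[C@H:8]1[C@@H:1]2C(=O)O[C@@H:4]([CH:7]=[CH:3]2)[C@@H:6]1C`

`O=c1o[cH:4][cH:7][cH:3][cH:1]1.COB(OC)/[CH:8]=[CH:6]/C>>COB(OC)[C@@H:8]1[C@H:1]2C(=O)O[C@H:4]([CH:7]=[CH:3]2)[C@H:6]1C`

Each of the two reactions drawn here, read from left to right, is a Diels-Alder reaction of a 2-pyrone with an alkene.

What stays the same in the methylsulfonyl member and the dimethoxyboryl member is the pyrone, a six-membered unsaturated lactone. C1 stands on its carbonyl carbon and C4 on its ring oxygen, and the four ring carbons C1, C3, C7 and C4 make up the diene, with double bonds C1-C3 and C7-C4. The partner in each reaction is an alkene with the double bond C8-C6. C6 carries a methyl group, and the substituent on C8 stands trans to that methyl group as drawn. In each reaction two bonds form, C1-C8 and C4-C6, and no bond breaks outright. C1-C3, C7-C4 and C8-C6 each drop to a single bond, and C3-C7 rises to a double bond. The one group that is changed stands on C8, an atom of the new bond C1-C8. In the methylsulfonyl member, C8 is attached to a sulfur that carries two oxygens and a methyl group; in the dimethoxyboryl member, C8 is attached to a boron that carries two methoxy groups. Each product is a bicyclic lactone with C1 and C4 as bridgeheads, joined by three bridges of two atoms each: C3 and C7, now an alkene; C8 and C6, now saturated and bearing the changed group and the methyl group; and the carbonyl carbon with the ring oxygen, retained from the pyrone.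

The barriers are given in electronic energy, all of them at B3LYP-D3(BJ)/def2-SVP; for either member a barrier is the height above the separated molecules; both media use one set of geometries, optimised in the gas phase; two barriers that lie 1.0 kcal/mol or less apart count as too close to call. In the gas phase the barrier is 11.5 kcal/mol for the methylsulfonyl member and 12.7 kcal/mol for the dimethoxyboryl member; the methylsulfonyl member's is the lower by 1.2 kcal/mol. In a conductor-like polarizable continuum model of acetonitrile, the methylsulfonyl member has a barrier of 14.2 kcal/mol and the dimethoxyboryl member one of 13.7 kcal/mol: 0.5 kcal/mol apart, and so too close to call. The barriers move by +2.7 kcal/mol for the methylsulfonyl member and by +1.0 kcal/mol for the dimethoxyboryl member between the gas phase and the conductor-like model of acetonitrile; the gap between the two, counted as the dimethoxyboryl member's barrier less the methylsulfonyl member's, changes from +1.2 kcal/mol to -0.5 kcal/mol, by 1.7 kcal/mol. Across 178 counted pairs of 125 reactions in this class, a gap moves by 0.7 kcal/mol in the median where a barrier moves by 0.6 kcal/mol (sizes alone), and by 1.2 kcal/mol or less in eight pairs of ten; counted over the 128 pairs whose gap is called in the gas phase: the same order in the conductor-like model of acetonitrile in 111, the other order in none, too close to call in 17; this pair is among those counted. As for a further pair of this class, take the gap in the gas phase as the estimate of the gap in the conductor-like model of acetonitrile, usually to within 1.2 kcal/mol; a barrier's own median move, 0.6 kcal/mol, does not exceed a gap's 0.7 kcal/mol; these numbers are on the change of medium alone, not on how true the continuum model is. For this pair the gap's move is 1.7 kcal/mol: beyond the 1.2 kcal/mol that covers eight cases of ten; the methylsulfonyl member has the lower barrier in the gas phase; in the conductor-like model of acetonitrile the two are too close to call.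

How often such an estimate holds was counted on some computed cases of the class; for further cases it may hold less often.

On the same geometries the more reliable ωB97M-V/def2-TZVP gives gas-phase barriers of 18.8 kcal/mol for the methylsulfonyl member and 17.1 kcal/mol for the dimethoxyboryl member. By those values the dimethoxyboryl member has the lower barrier, the reverse of the order found above. In acetonitrile, by the same solvent shifts as above, they become 21.5 kcal/mol for the methylsulfonyl member and 18.1 kcal/mol for the dimethoxyboryl member, so there the dimethoxyboryl member has the lower barrier.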